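`C[CH2:3][C@H:5](N)[C@@H:2](N)[CH:4]=O`

Three carbon-carbon bonds carry this reaction. C3-C4 forms, C2-C4 breaks, and C5-C3 breaks. The starting molecule is `C[CH2:3][C@H:5](N)[C@@H:2](N)[CH:4]=O`, and the whole change reads `C[CH2:3][C@H:5](N)[C@@H:2](N)[CH:4]=O>>N/[CH:5]=[CH:2]/N.C[CH2:3][CH:4]=O`.

What do the drawn structures say? C5 and C2 are neighbours in the chain, and each bears an amino group. C5 holds the ethyl group through C3, and C2 holds the aldehyde carbon C4. The ethyl group and the aldehyde group both leave the chain and are joined to each other through the new bond C3-C4, which gives `C[CH2:3][CH:4]=O`. What stays is `N/[CH:5]=[CH:2]/N`, where C2-C5 rises to a double bond. The four atoms C3, C5, C2 and C4 close a ring of four at the transition state.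

Several things are open. How high is the climb? Where on the path does the transition state lie? Do the two breaking bonds go in one motion with the new bond, or one after the other?

Two conventions come ahead of the numbers. For the energies, barriers are counted from the minimum at the reactant end of the path; unless something else is named they are given in electronic energy, in the gas phase, at B3LYP-D3(BJ)/def2-SVP. For the bonds, by bond order is meant the Wiberg bond order in the IAO basis, by charge the IAO charge.

The walk starts near the reactant end. There the thing to look at is the ethyl carbon C3, which sits between its old partner C5 and its new partner C4, and beside it the link that holds the aldehyde group to C2. In the calculation, at 26% of the stretch of the path in which the bonds change the electronic energy at B3LYP-D3(BJ)/def2-SVP in the gas phase is 52.7 kcal/mol above the minimum at the reactant end of the path, with C3-C4 at 2.28 Å (bond order 0.15), C2-C4 at 1.53 Å (0.92), C5-C3 at 2.17 Å (0.63).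

Where is the top of the path? On the way onward, the transition state lies at 48% of the stretch of the path in which the bonds change. By a second measure, judged by how far the bond changes have come, the transition state is central.

How high is that top? The computed path has a barrier of 66.8 kcal/mol in electronic energy above the minimum at the reactant end of the path at B3LYP-D3(BJ)/def2-SVP in the gas phase. A single-point energy on the same geometries yields a barrier of 72.6 kcal/mol in electronic energy above the minimum at the reactant end of the path at ωB97M-V/def2-TZVP//B3LYP-D3(BJ)/def2-SVP in the gas phase.

What of the sequence of the bonds? The aldehyde carbon C4 is the atom to watch, with one bond to give up and one to take on. For these two bonds of C4, along the path C2-C4 lags behind C3-C4. The two breaking bonds can be set side by side in the same way, and here along the path C2-C4 lags behind C5-C3. Does this make separate stages? As the energy profile runs, the path has a single stage.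

What remains is the product end. The question there is how the aldehyde carbon stands to C2, and how the ethyl carbon stands to C5, once the two fragments are close to their final forms. The optimised path shows that at 97% of the stretch of the path in which the bonds change the electronic energy at B3LYP-D3(BJ)/def2-SVP in the gas phase is 23.6 kcal/mol above the minimum at the reactant end of the path, with C3-C4 at 1.52 Å (bond order 0.98), C2-C4 at 2.22 Å (0.17), C5-C3 at 2.73 Å (0.00).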